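Notes to self on a pair of ring openings. The two reactants are `C[C@@H:4]1[CH:3]=[C:2]([Si](C)(C)C)[O:6]1` and `C[C@@H:4]1[CH:3]=[C:2](C(=O)N(C)C)[O:6]1`, each a four-membered ring with one oxygen and one carbon-carbon double bond. Both carry a methyl group on C4. The one change is the group on C2: trimethylsilyl in one member, dimethylcarbamoyl in the other. In both, O6-C4 breaks, O6-C2 rises to a double bond, C3-C4 rises to a double bond, and C2-C3 drops to a single bond. The varied group therefore stands on an atom of two of the changing bonds, O6-C2 and C2-C3, and C2 is bonded to O6, one end of the breaking bond.

The forecaster reasoned that the amide carbonyl would be conjugated with the C2-C3 double bond and would stabilise the reactant together with the ring oxygen. It expected most of that stabilisation to be gone at the transition state, and it thought this would raise the barrier of the dimethylcarbamoyl member. The forecaster argued that the product side would not compensate. The trimethylsilyl group was thought to have nothing comparable to lose, and silicon should tolerate the developing carbonyl on C2. The forecaster concluded that the trimethylsilyl member would have the lower barrier, and it guessed a size for the gap.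

Energies are given in electronic energy at ωB97M-V/def2-TZVP//B3LYP-D3(BJ)/def2-SVP in the gas phase, unless something else is named, and a barrier is counted from the reactant at its lowest located minimum. The blind forecast that the trimethylsilyl member would have the lower barrier does not hold: the barrier in electronic energy above the reactant at its lowest located minimum at ωB97M-V/def2-TZVP//B3LYP-D3(BJ)/def2-SVP in the gas phase for the trimethylsilyl member, 27.9 kcal/mol, is higher than that for the dimethylcarbamoyl member, 25.3 kcal/mol. As for the size, the blind forecast of 3.0 kcal/mol for the gap by which the trimethylsilyl member would lie below the other, both barriers taken in electronic energy above the reactant at its lowest located minimum at ωB97M-V/def2-TZVP//B3LYP-D3(BJ)/def2-SVP in the gas phase, came out 5.6 kcal/mol too large. Across the pair, the barrier in electronic energy above the reactant at its lowest located minimum at ωB97M-V/def2-TZVP//B3LYP-D3(BJ)/def2-SVP in the gas phase of the trimethylsilyl member lies 2.6 kcal/mol above that of the dimethylcarbamoyl member.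

Now the two transition states. By bond order is meant the Wiberg bond order in the IAO basis, by charge the IAO charge, at B3LYP-D3(BJ)/def2-SVP. The bond to ask about is O6-C4, along with the two atoms it joins. The two members are about the same in the O6-C4 distance, the charge on O6 and the charge on C4, all at the transition state. For the position on the path, the transition state is central in both members.

The step ends at the open chains `C/C=C/C(=O)[Si](C)(C)C` and `C/C=C/C(=O)C(=O)N(C)C`. Between the two sides of the step, the reaction energy in electronic energy between the separate, relaxed molecules of the two sides at ωB97M-V/def2-TZVP//B3LYP-D3(BJ)/def2-SVP in the gas phase for the dimethylcarbamoyl member, -24.3 kcal/mol, is lower than that for the trimethylsilyl member, -18.0 kcal/mol.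

Back at the two barriers, the barrier in electronic energy above the reactant at its lowest located minimum at B3LYP-D3(BJ)/def2-SVP in the gas phase for the dimethylcarbamoyl member, 22.4 kcal/mol, is lower than that for the trimethylsilyl member, 24.7 kcal/mol.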